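Read from the drawing `CC(C)[N:4]=[N+:6]=[N-:1].C[C:8]([N+](=O)[O-])=[CH2:9]>>CC(C)[N:4]1[N:6]=[N:1][C@@:8](C)([N+](=O)[O-])[CH2:9]1`, an isopropyl group sits on N4 of the azide, and a methyl group and a nitro group both sit on C8 of the alkene, whose other carbon, C9, is an unsubstituted methylene end. As drawn, from left to right, this step is a 1,3-dipolar cycloaddition of an azide to an alkene.

The azide `CC(C)[N:4]=[N+:6]=[N-:1]` is a chain of three nitrogens. N4 carries the isopropyl group and is drawn with a double bond to N6; N6 bears the formal positive charge and a double bond to N1; N1, at the open end of the chain, bears the formal negative charge. The alkene `[CH2:9]=[C:8](C)[N+](=O)[O-]` has its double bond between C8 and C9. C8 holds no hydrogen, and its methyl and nitro groups take its two remaining positions. The nitro group has formal charges of its own, plus on nitrogen and minus on one oxygen. C9 holds two hydrogens.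

Two bonds form, and both join an end of the azide chain to an alkene carbon. N4-C9 is a new bond, linking the nitrogen with the isopropyl group to the methylene end. N1-C8 is a new bond, linking the open end of the chain to the carbon with the nitro group. N4-N6 drops to a single bond, and C9-C8 drops to a single bond. Between N6 and N1 a double bond is drawn on both sides of the arrow.

The product `CC(C)[N:4]1[CH2:9][C@:8](C)([N+](=O)[O-])[N:1]=[N:6]1` has a new five-membered ring of N4, N6, N1, C8 and C9, and the formal charges of the azide are gone. N4 now bears three single bonds, and C8 is a stereocentre, drawn as one configuration, with methyl, nitro, N1 and C9 around it.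

The geometries come from B3LYP-D3(BJ)/def2-SVP; the barriers, electronic energies in the gas phase, count from the separated molecules. The barrier of this step: 16.6 kcal/mol at B3LYP/def2-SVP; 8.8 kcal/mol at B3LYP-D3(BJ)/def2-SVP; the move, -7.8 kcal/mol. The class's own record, 443 steps computed alike: a median move of -7.8 kcal/mol, eight of ten from -9.4 kcal/mol to -6.3 kcal/mol: this step lies inside that span. In eight of ten or more of these steps the class's median, added to the barrier at B3LYP/def2-SVP, gave the barrier at B3LYP-D3(BJ)/def2-SVP to within 1.6 kcal/mol: on a next step of the class computed alike allow for that much. Held against this step: the sum, 8.8 kcal/mol, lies 0.0 kcal/mol from the barrier at B3LYP-D3(BJ)/def2-SVP, 8.8 kcal/mol: inside the allowance.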